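Question: what bonds change in the step `CC(=O)[CH:2]=[N+:3]=[N-:8].C[CH:6]=[S:1]>>CC(=O)[C@H:2]1[N:3]=[N:8][C@@H:6](C)[S:1]1`, and what is its barrier?

C2-S1 and N8-C6 have to be made, and C2-N3 and S1-C6 each drop to a single bond; no pair of atoms loses its bond outright.

The step drawn here, read from left to right, is a 1,3-dipolar cycloaddition of a diazo compound to a thiocarbonyl group.

The diazo compound is a diazo ketone: C2 bears one hydrogen and an acetyl group and is joined to N3, which carries the formal positive charge, while the terminal N8 carries the formal negative charge. The thiocarbonyl partner is thioacetaldehyde, with one hydrogen and a methyl group on C6. The product is an uncharged five-membered ring in which C2 now bears S1, N3, the acetyl group and a hydrogen, and C6 bears S1, N8, the methyl group and a hydrogen, each a stereocentre.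

Both barriers count from the separated molecules, at B3LYP-D3(BJ)/def2-SVP in the gas phase, with geometries and harmonic frequencies of that level; in this class two molecules meet at the saddle point. Zero-point energy is what a molecule's vibrations keep at absolute zero; a barrier takes in its change from starting point to saddle point. In electronic energy the barrier is 3.9 kcal/mol, with zero-point energy 5.5 kcal/mol: this step's correction comes to +1.6 kcal/mol. 44 of this class's steps give a median correction of +1.4 kcal/mol; their middle four fifths span +1.0 kcal/mol to +1.8 kcal/mol; the step told here lies inside that range. With only the electronic barrier of a further step in hand: add 1.4 kcal/mol, keep 0.4 kcal/mol as margin; at least four of five counted steps lay inside. On this step the rule predicts 5.3 kcal/mol, the calculation finds 5.5 kcal/mol, 0.2 kcal/mol away, inside the margin.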